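Let us look at what is drawn on the board: `c1(ccc(cc1)C(O[C@H:4]1[C@H]2[C@](CC[C@@]2(CC=C(C)C1)C)(O)C(C)C)=O)O.c1cccc2c1C(=O)[N:3](C2=O)[O:6]>>O=C(c1ccc(O)cc1)O[C:4]1[C@H]2[C@@](O)(CC[C@]2(C)CC=C(C1)C)C(C)C.C1(c2c(C(=O)[N:3]1[OH:6])cccc2)=O`. On the left stands the substrate, a seven-membered ring fused to a five-membered ring. C4 lies in the seven-membered ring and carries H4 and the ester oxygen. Beside it stands the phthalimide oxyl, with O6 on N3. On the right, the former H4 is bonded to O6 and C4 is a carbon radical, so H4-O6 forms and C4-H4 breaks.

The reaction is a hydrogen atom transfer to the phthalimide N-oxyl radical.

Before we bring in any numbers, let us follow somebody who reasons from the drawing alone. The forecaster saw the structures, the changing bonds, the method and the questions, and no number. The forecaster expected H4-O6 to be relatively weak for a bond of its type. The forecaster reasoned that the lone pair on the ester oxygen would be partly tied up and would do less for the radical at C4 than an ether oxygen could. The forecaster argued that the acyloxy group would withdraw electrons inductively and that positive charge at C4 would be poorly supported in the transition state. The forecaster concluded that the barrier would be higher than for benzylic or allylic hydrogens.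

The forecaster reasoned that a transfer costing a little energy would have a somewhat late transition state. That should leave H4 closer to O6 than to C4, with C4-H4 stretched and H4-O6 longer than in the product.

Now we turn to the calculation.

The geometries and energies are those of OrbMol v2 (a neural network potential). The potential imitates ωB97M-V with def2-TZVPD. Every electronic energy includes a correction from a small network trained on related steps at the potential's target DFT level.

Energies are gas-phase electronic energy, counted from the partners' complex.

How high is the step? The calculation gives an activation barrier of 25.5 kcal/mol. The blind guess of 17.0 kcal/mol for the barrier lay 8.5 kcal/mol too low. A single conformer and arrangement of the partners was followed, and a lower one may exist.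

Let us go to the geometry and write the distances on the board. Another distance worth reading is N3-O6: the optimised structures have N3-O6 measuring 1.25 Å at the path's reactant end, an N3-O6 distance of 1.32 Å at the transition state and an N3-O6 distance of 1.36 Å at the end of the path.

We take the bond that breaks now. The optimised structures have C4-H4 of length 1.09 Å at the reactant end and a C4-H4 distance of 1.31 Å in the transition state. The forecast of 1.32 Å for C4-H4 was 0.01 Å too long.

The bond that forms remains for us to read. In the product we find H4-O6 of length 0.98 Å at the product end, and the saddle point has H4-O6 at 1.25 Å at the saddle point. The forecast of 1.19 Å for H4-O6 came out 0.06 Å too short. Zero-point energy is left out of the electronic energies, and a hydrogen moves in this step. Not drawn is a hydrogen bond at the end, from the former H4 to a carbonyl oxygen (three bonds from C4). A hydrogen bond that is not drawn joins a hydroxyl hydrogen that stays on its atom to a carbonyl oxygen (two bonds from N3) at all three points.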